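`O=[C:7]([CH:9]=[N+:4]=[N-:2])[CH2:8]CC1CCC1>>[N:2]#[N:4].O=[C:7]=[CH:9][CH2:8]CC1CCC1`

`COC(=O)OC[CH2:8][C:7](=O)[CH:9]=[N+:4]=[N-:2]>>COC(=O)OC[CH2:8][CH:9]=[C:7]=O.[N:4]#[N:2]`

One class holds both reactions shown: taken from left to right as drawn, either one is a Wolff rearrangement.

One group is exchanged between the two structures: a cyclobutyl ring in the cyclobutyl member, a methoxycarbonyloxy group in the methoxycarbonyloxy member. The left-hand side of each reaction holds one molecule, a diazo ketone, in which the carbonyl carbon C7 carries the methylene carbon C8 and the diazo carbon C9, while C9 carries N4 and N4 carries N2. The right-hand side holds two molecules, a ketene and dinitrogen. The bond changes are the same for both members. C8-C9 forms, C8-C7 breaks and C9-N4 breaks. C7-C9 rises to a double bond, which gives the ketene unit of oxygen, C7 and C9, with C8 now attached at C9. N4 and N2 make up the separate dinitrogen molecule, with a triple bond between them. The exchanged group stands on none of these atoms. On the left-hand side, one unlabelled methylene carbon lies between the group and C8, and C8 is bonded to C7. On the right-hand side, that methylene carbon again lies between the group and C8, and C8 is bonded to C9. The cyclobutyl member joins this methylene carbon through a ring carbon, the methoxycarbonyloxy member through an oxygen atom.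

The four numbers rest on the structures optimised at B3LYP-D3(BJ)/def2-SVP; two reaction energies within 1.0 kcal/mol of each other are too close to call; otherwise the more negative one is named as the lower; neither the kind of energy nor the medium changes: each number is an electronic reaction energy in the gas phase; one definition serves both members: right-hand side less left-hand side, taken between the separate, relaxed molecules of the two sides.

At B3LYP-D3(BJ)/def2-SVP the cyclobutyl member shows a reaction energy of -21.4 kcal/mol, the methoxycarbonyloxy member one of -21.5 kcal/mol; neither is named as the lower, since 0.1 kcal/mol is too close to call.

The cyclobutyl member has a reaction energy of -32.3 kcal/mol at ωB97M-V/def2-TZVP, the methoxycarbonyloxy member one of -33.8 kcal/mol; the two differ by 1.5 kcal/mol, with the methoxycarbonyloxy member the lower.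

The difference, the methoxycarbonyloxy member's reaction energy less the cyclobutyl member's, is what a formal exchange would cost or give: the methoxycarbonyloxy member's reaction forwards together with the cyclobutyl member's backwards.

The shifts from B3LYP-D3(BJ)/def2-SVP to ωB97M-V/def2-TZVP are -10.9 kcal/mol (the cyclobutyl member) and -12.3 kcal/mol (the methoxycarbonyloxy member); that takes the difference from -0.1 kcal/mol to -1.5 kcal/mol: a change of 1.4 kcal/mol.

In this class, where 135 pairs of 108 reactions are counted, a reaction energy shifts by 11.5 kcal/mol in the median, a difference by 0.3 kcal/mol (sizes only); eight in ten differences change by 0.9 kcal/mol at most; a lower member is named at B3LYP-D3(BJ)/def2-SVP in 63 pairs; at ωB97M-V/def2-TZVP that member stays lower in 55, gives way in none, and the call is too close in 8; this pair is one of the pairs counted for the class.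

On a further pair from this class, take the difference as it stands at B3LYP-D3(BJ)/def2-SVP and use that value at ωB97M-V/def2-TZVP: eight pairs out of ten stay within 0.9 kcal/mol; of the 63 ranked pairs the ranking survives in 55; a difference changes by 0.3 kcal/mol in the median, a reaction energy on its own shifts by 11.5 kcal/mol: at least twice as much; the 0.9 kcal/mol reflects how the differences scatter, not how accurate either level is.

Held against that rule, this pair's difference changes by 1.4 kcal/mol, outside the rule's 0.9 kcal/mol; and a ranking is possible at ωB97M-V/def2-TZVP (the methoxycarbonyloxy member lower) but not at B3LYP-D3(BJ)/def2-SVP.

How often such an estimate holds was counted on some computed cases of the class; for further cases it may hold less often.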